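What sits on the reacting atoms? In `[CH:1]#[N+:9][CH2-:4].CC(C)[C:5]#[C:8]C>>CC(C)[C:5]1=[C:8](C)[CH:1]=[N:9][CH2:4]1`, C5 carries an isopropyl group and C8 a methyl group, C1 bears one hydrogen, and C4 is a methylene end bound to N9. The step drawn here, read from left to right, is a 1,3-dipolar cycloaddition of a nitrile ylide to an alkyne. C1-C8 and C4-C5 are the new bonds. The product holds a five-membered ring.

What should the climb cost? The forecaster reasoned that a nitrile ylide should be highly reactive and meet an ordinary alkyne at a low barrier. The forecaster reasoned that two alkyl groups on the alkyne would weaken the charge-transfer help at the transition state. And how far down should the step go? The forecaster expected a strongly negative reaction energy. It reasoned that two new sigma bonds would replace one alkyne pi bond and relieve the charge-separated ylide.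

Before any value can be trusted, what exactly is being counted? What follows is electronic energy at ωB97M-V/def2-TZVP on geometries from B3LYP-D3(BJ)/def2-SVP in the gas phase, with each barrier counted from the separated molecules, wherever nothing else is named.

The first thing to know is the plain height of the saddle point. The calculation places it at a barrier of 12.5 kcal/mol at ωB97M-V/def2-TZVP//B3LYP-D3(BJ)/def2-SVP in the gas phase, in electronic energy, above the separated molecules. The blind forecast of 10.0 kcal/mol for the barrier in electronic energy above the separated molecules at ωB97M-V/def2-TZVP//B3LYP-D3(BJ)/def2-SVP in the gas phase came out 2.5 kcal/mol too low.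

Is that one value the whole story? Zero-point energy is the vibrational energy that a molecule keeps even at absolute zero. With that term the count reaches a barrier of 13.8 kcal/mol at ωB97M-V/def2-TZVP//B3LYP-D3(BJ)/def2-SVP in the gas phase, in electronic energy with zero-point energy, above the separated molecules. Enthalpy then brings a barrier of 13.1 kcal/mol at ωB97M-V/def2-TZVP//B3LYP-D3(BJ)/def2-SVP in the gas phase, in enthalpy, above the separated molecules.

What happens once free energy is asked for? The harmonic treatment yields a barrier of 26.8 kcal/mol at ωB97M-V/def2-TZVP//B3LYP-D3(BJ)/def2-SVP in the gas phase, in free energy (harmonic, 1 atm), above the separated molecules. Low modes treated after Grimme bring a barrier of 26.4 kcal/mol at ωB97M-V/def2-TZVP//B3LYP-D3(BJ)/def2-SVP in the gas phase, in free energy (low modes after Grimme, 1 atm), above the separated molecules. One convention remains open, the standard state. Here the harmonic treatment answers with a barrier of 24.9 kcal/mol at ωB97M-V/def2-TZVP//B3LYP-D3(BJ)/def2-SVP in the gas phase, in free energy (harmonic, 1 M), above the separated molecules. The Grimme treatment answers with a barrier of 24.5 kcal/mol at ωB97M-V/def2-TZVP//B3LYP-D3(BJ)/def2-SVP in the gas phase, in free energy (low modes after Grimme, 1 M), above the separated molecules.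

Are the separated molecules even the right zero? The two partners also form a complex, and a sceptic has to ask what the count looks like from there. Starting at that complex, the calculation has a barrier of 15.3 kcal/mol at ωB97M-V/def2-TZVP//B3LYP-D3(BJ)/def2-SVP in the gas phase, in electronic energy, above the complex of the two partners. In free energy the same zero offers a barrier of 20.7 kcal/mol at ωB97M-V/def2-TZVP//B3LYP-D3(BJ)/def2-SVP in the gas phase, in free energy (harmonic, 1 M), above the complex of the two partners.

How far apart do the two zeros lie at the level of the geometries? Counted from the complex of the two partners the barrier in electronic energy at B3LYP-D3(BJ)/def2-SVP in the gas phase is 3.9 kcal/mol higher than counted from the separated molecules. One caution: in a basis of this size each partner borrows the other's basis functions once the two are close, which lowers the complex and the transition state by a few kcal/mol against the separated molecules (basis-set superposition).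

Where does the step lead? The step has a reaction energy of -92.7 kcal/mol at ωB97M-V/def2-TZVP//B3LYP-D3(BJ)/def2-SVP in the gas phase, in electronic energy, between the separate, relaxed molecules of the two sides. The blind forecast of -70.0 kcal/mol for the reaction energy in electronic energy between the separate, relaxed molecules of the two sides at ωB97M-V/def2-TZVP//B3LYP-D3(BJ)/def2-SVP in the gas phase came out 22.7 kcal/mol too high. The path has a reaction energy of -88.6 kcal/mol at ωB97M-V/def2-TZVP//B3LYP-D3(BJ)/def2-SVP in the gas phase, in electronic energy, between the minima at the two ends of the path. The path shows a reaction energy of -84.4 kcal/mol at B3LYP-D3(BJ)/def2-SVP in the gas phase, in electronic energy, between the minima at the two ends of the path.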